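`C[C:4](C)=[N+:7]=[CH-:9].N[CH:6]=O`

Two methyl groups sit on C4 of the first reactant, and an amino group and a doubly bonded oxygen sit on C6 of the second, which also carries H6: `C[C:4](C)=[N+:7]=[CH-:9].N[CH:6]=O>>C[C:4](C)([N:7]=[CH2:9])[C:6](N)=O`. The class of this step gathers steps that start from two molecules, drawn from a public data set and recomputed alike, in each of which, as here, a carbon-carbon bond forms, a carbon-hydrogen bond forms, a carbon-hydrogen bond breaks and a carbon-nitrogen double bond becomes a single bond. Of a structure only the changing bonds, and which of them have an atom in common, decide on membership; 9 non-hydrogen atoms is the largest member's size.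

What are the two molecules? The first, `[CH-:9]=[N+:7]=[C:4](C)C`, is a chain of three heavy atoms, C4, N7 and C9, with the two methyl groups at one end. N7 carries the positive formal charge and is doubly bonded to both neighbours, and C9 carries the negative formal charge and one hydrogen of its own. The second, `N[CH:6]=O`, is formamide, with H6 on its carbonyl carbon C6.

Which bonds change? H6 passes from one molecule to the other: C6-H6 breaks and C9-H6 forms. C4-C6 forms and joins the two molecules through carbon. C4-N7 drops to a single bond.

What is new in the product, `[CH2:9]=[N:7][C:4](C)(C)[C:6](N)=O`? C4 now bears four groups: the two methyl groups, N7 and the amide carbon C6. C6 bears C4 in place of H6, and C9 is a methylene end. The formal charges on N7 and C9 are gone.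

Gas phase, electronic energies, barriers from the separated molecules; the geometries come from B3LYP-D3(BJ)/def2-SVP. This step's barrier reads 24.5 kcal/mol at B3LYP/def2-SVP and 18.0 kcal/mol at B3LYP-D3(BJ)/def2-SVP, a move by -6.5 kcal/mol. That move has a median of -5.5 kcal/mol in its class (54 steps computed alike) and runs from -7.0 kcal/mol to -4.3 kcal/mol in eight of ten: this step lies inside that span. The barrier at B3LYP-D3(BJ)/def2-SVP of a next step computed alike is estimated by its barrier at B3LYP/def2-SVP with the class's median added, give or take 1.5 kcal/mol: the sum lay that near in eight of ten or more of the steps counted. This step's own barriers, 24.5 kcal/mol at B3LYP/def2-SVP and 18.0 kcal/mol at B3LYP-D3(BJ)/def2-SVP, differ by 6.5 kcal/mol; the class's median added gives a sum of 19.0 kcal/mol, 1.0 kcal/mol away: within the allowance. The 54 steps counted include this step.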